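Bonds to sort out in `C[N-:6][N+:5]#[C:2]C(F)(F)F.Clc1cccc([C:7]#[N:1])c1>>C[n:6]1[n:5][c:2](C(F)(F)F)[n:1][c:7]1-c1cccc(Cl)c1`: C2-N1 and N6-C7 are the two that have to be made, and nothing is drawn as cut outright, although C2-N5 and N1-C7 are both triple bonds on the left and ring bonds on the right. As drawn, from left to right, this step is a 1,3-dipolar cycloaddition of a nitrile imine to a nitrile. The three-atom chain of the nitrile imine `C[N-:6][N+:5]#[C:2]C(F)(F)F` runs N6, N5, C2. N6 carries the formal negative charge and a methyl group; N5 carries the formal positive charge and is joined to C2 by the triple bond; C2 bears a trifluoromethyl group as its one substituent. The nitrile is `[N:1]#[C:7]c1cccc(Cl)c1`, a benzonitrile with chlorine meta to the cyano group. Its two reacting atoms are the cyano carbon C7, bonded to the aryl ring, and the terminal cyano nitrogen N1, which bears nothing else. What is new in `C[n:6]1[n:5][c:2](C(F)(F)F)[n:1][c:7]1-c1cccc(Cl)c1` is a five-membered ring of three nitrogens and two carbons, closed by C2-N1 and N6-C7: C2 now bears N1 as well as N5 and the trifluoromethyl group, C7 bears N6 as well as N1 and the aryl ring, and the formal charges of the chain are gone. Measured from the separated molecules, the two barriers share one level, B3LYP-D3(BJ)/def2-SVP in the gas phase, which also gave geometries and harmonic frequencies; in this class two molecules meet at the saddle point. Zero-point energy is what a molecule's vibrations keep at absolute zero; a barrier takes in its change from starting point to saddle point. With zero-point energy the barrier of this step reads 4.4 kcal/mol, in electronic energy 3.9 kcal/mol: they differ by the correction, +0.5 kcal/mol. The class is counted over 39 steps: their median correction is +0.8 kcal/mol, and four in five of them fall between +0.5 kcal/mol and +1.3 kcal/mol; the step told here lies at the lower end of that range. To estimate a further step of this class, add 0.8 kcal/mol to its electronic barrier and expect to be within 0.5 kcal/mol, as for at least four in five counted steps. Applied here the rule yields 4.7 kcal/mol, the calculation 4.4 kcal/mol; that leaves 0.3 kcal/mol, which is inside the margin.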